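Two molecules meet here, and the groups on and next to the reacting atoms can be read from the drawing: `C=[CH:8]C.[H]/[N:3]=[CH:4]/[CH:1]=[C:2]=[O:10]>>C=[C:8](C)[C:2](=[O:10])/[CH:1]=[CH:4]\[NH2:3]`. In this step, as in every member of its class, a carbon-carbon bond forms, a hydrogen-nitrogen bond forms, a carbon-hydrogen bond breaks, a carbon-carbon single bond becomes a double bond, a carbon-carbon double bond becomes a single bond and a carbon-nitrogen double bond becomes a single bond; the members are steps that start from two molecules, all from a public data set and recomputed here. Membership goes by the changing bonds and by which of them share an atom, not by what else the molecules bear; the largest member has 9 non-hydrogen atoms.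

Propene is the smaller molecule. Its central alkene carbon, C8, carries H8 and a methyl group, and it is double-bonded to a methylene end. The partner is an open chain of five heavy atoms. N3 carries one hydrogen and is double-bonded to C4. C4 and C1 each carry one hydrogen and are joined by a single bond. C1 is double-bonded to C2, and C2 is double-bonded to O10. That end of the chain is a ketene, and C2 bears no hydrogen.

C2-C8 forms, joining the ketene carbon to the central carbon of propene. C8-H8 breaks and N3-H8 forms in the same step. N3-C4 drops to a single bond, C1-C4 rises to a double bond and C2-C1 drops to a single bond. At the saddle point six of the seven named atoms form a ring, and the other labelled atom lies outside it. In the product, C8 bears C2 where H8 stood, C2 is a ketone carbon between C8 and C1, and N3 is an amino group with two hydrogens.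

Gas phase, electronic energies, barriers from the separated molecules; the geometries come from B3LYP-D3(BJ)/def2-SVP. From B3LYP/def2-SVP to B3LYP-D3(BJ)/def2-SVP this step's barrier goes from 28.0 kcal/mol to 21.9 kcal/mol: by -6.1 kcal/mol. Among the 51 steps of its class computed alike the median move is -6.1 kcal/mol; between -7.5 kcal/mol and -5.0 kcal/mol lie eight of ten: this step lies inside that span. What carries over to a next step computed alike is the barrier at B3LYP/def2-SVP plus the class's median, with an allowance of 1.4 kcal/mol, as an estimate of the barrier at B3LYP-D3(BJ)/def2-SVP: in the class itself that held for eight of ten or more of the steps. Taken as it is, this step's barrier at B3LYP/def2-SVP misses the one at B3LYP-D3(BJ)/def2-SVP by 6.1 kcal/mol; the class's median added gives a sum of 21.9 kcal/mol, 0.0 kcal/mol away: within the allowance. This step is itself among the 51 steps counted.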